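`CC[N:6]=[N+:4]=[N-:5].CCCC[C:3]#[CH:2]>>CCCC[c:3]1[n:6](CC)[n:4][n:5][cH:2]1`

`CC[N:6]=[N+:4]=[N-:5].FC(F)(F)C[C:3]#[CH:2]>>CC[n:6]1[n:4][n:5][cH:2][c:3]1CC(F)(F)F`

One class holds both reactions shown: taken from left to right as drawn, either one is a 1,3-dipolar cycloaddition of an azide to an alkyne.

The propyl member and the trifluoromethyl member differ in a single group: on the alkyne, the methylene carbon bonded to C3 bears a propyl group in the propyl member and a trifluoromethyl group in the trifluoromethyl member. In both members the left-hand side holds two molecules: ethyl azide, with its ethyl group on N6 of the nitrogen chain N6, N4, N5, and a terminal alkyne, whose triple bond joins C3 to C2 and whose hydrogen stands on C2. The right-hand side holds one molecule, a triazole with a five-membered ring of C3, N6, N4, N5 and C2. Two new bonds close that ring: N6-C3 forms, and N5-C2 forms. The triple bond between C3 and C2 is gone, and these two carbons remain neighbours in the ring. The formal charges on N4 and N5 are gone as well, as are the cumulated double bonds of the azide chain. The changed group stands on no atom whose bonds change. On each side it is attached to the methylene carbon, one atom removed from C3: on the left-hand side C3 is the inner alkyne carbon, on the right-hand side the ring carbon bonded to N6.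

A difference of 1.0 kcal/mol or less is too close to call; above that, the lower reaction energy is the more negative or less positive one; right-hand side less left-hand side, taken between the separate, relaxed molecules of the two sides: that is either member's reaction energy; at neither level is a structure relaxed again: reactants and products stand as optimised at B3LYP-D3(BJ)/def2-SVP; neither the kind of energy nor the medium changes: each number is an electronic reaction energy in the gas phase.

The propyl member has a reaction energy of -71.5 kcal/mol at M06-2X/def2-TZVP, the trifluoromethyl member one of -72.6 kcal/mol; the trifluoromethyl member's reaction energy is the lower of the two, by 1.1 kcal/mol.

The propyl member's reaction energy at ωB97M-V/def2-TZVP amounts to -75.0 kcal/mol, the trifluoromethyl member's to -76.1 kcal/mol; the difference comes to 1.1 kcal/mol, and the lower value belongs to the trifluoromethyl member.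

The difference, the trifluoromethyl member's reaction energy less the propyl member's, is what a formal exchange would cost or give: the trifluoromethyl member's reaction forwards together with the propyl member's backwards.

On going from M06-2X/def2-TZVP to ωB97M-V/def2-TZVP the reaction energy of the propyl member shifts by -3.5 kcal/mol, the one of the trifluoromethyl member by -3.5 kcal/mol; the difference is -1.1 kcal/mol both times: unchanged to the tenth.

For 697 counted pairs from 504 reactions of the class, a pair's difference changes by a median of 0.2 kcal/mol, against 3.5 kcal/mol for a reaction energy alone, both as sizes; in eight pairs out of ten the change is 0.4 kcal/mol or less; a lower member can be named at M06-2X/def2-TZVP in 469 pairs: at ωB97M-V/def2-TZVP the same member is lower in 432, the other in none, and the call is too close in 37; the pairs counted for the class include this pair.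

On a further pair from this class, the difference at ωB97M-V/def2-TZVP can be put equal to the one at M06-2X/def2-TZVP, a rule that is off by 0.4 kcal/mol or less eight times out of ten; the lower member stays the lower in 432 of 469 pairs that can be ranked; a difference changes by 0.2 kcal/mol in the median, a reaction energy on its own shifts by 3.5 kcal/mol: at least twice as much; the 0.4 kcal/mol reflects how the differences scatter, not how accurate either level is.

The rule holds exactly here: the difference is the same to the tenth at both settings; and the trifluoromethyl member keeps the lower reaction energy from M06-2X/def2-TZVP to ωB97M-V/def2-TZVP.

How often such an estimate holds was counted on some computed cases of the class; for further cases it may hold less often.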